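Question: which bonds change in `CC(=O)[C:8]#[N+:6][N-:1]C.N#C[C:9]#[CH:2]>>CC(=O)[c:8]1[n:6][n:1](C)[c:9](C#N)[cH:2]1`, and what barrier does this step have?

The step drawn here, read from left to right, is a 1,3-dipolar cycloaddition of a nitrile imine to an alkyne.

Two bonds have to be made, C8-C2 and N1-C9, and nothing is marked to break outright. Two of the triple bonds of the drawn reactants, C8-N6 and C2-C9, are the bonds that have to give up bond order. The third atom pair to watch is N6-N1, drawn as a single bond between a formally positive N6 and a formally negative N1.

The molecule `C[N-:1][N+:6]#[C:8]C(C)=O` is the nitrile imine, with its reacting chain running from C8 through N6 to N1. C8 carries an acetyl group and N1 carries a methyl group, which leaves C8 and N1 as the two ends of the chain and N6 as its centre. The molecule `[CH:2]#[C:9]C#N` is the alkyne, a chain of C2 and C9 joined by the triple bond. C2 carries a hydrogen and C9 carries a cyano group.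

The drawn pairing is specific: the acetyl-bearing C8 meets the hydrogen-bearing C2, and the methyl-bearing N1 meets the cyano-bearing C9. Three reacting atoms come from the nitrile imine and two from the alkyne. At the saddle point these reacting atoms form a ring of five atoms.

The product `CC(=O)[c:8]1[cH:2][c:9](C#N)[n:1](C)[n:6]1` is a neutral five-membered ring with two adjacent nitrogens, and its new bonds are C8-C2 and N1-C9. The formal charges of the nitrile imine are gone from it, and the bonds within the acetyl, methyl and cyano groups stand on no list of changes.

Barriers from the complex of the two partners, in electronic energy, in the gas phase, on geometries optimised at B3LYP-D3(BJ)/def2-SVP. From the separated molecules this step's barrier at B3LYP-D3(BJ)/def2-SVP reads -1.8 kcal/mol: the minus sign means that the saddle point lies below them; they first bind to a complex 8.7 kcal/mol below them, and from that complex the barriers here are counted. The depth of the complex is no sharp number here: in a double-zeta basis close partners borrow each other's basis functions, and that lowers both the complex and the transition state by a few kcal/mol against the separated molecules. Between B3LYP-D3(BJ)/def2-SVP and ωB97M-V/def2-TZVP this step's barrier moves by +1.9 kcal/mol: from 6.9 kcal/mol to 8.8 kcal/mol. The 153 steps of its class computed alike show +1.8 kcal/mol in the median for that change, eight of ten between +0.7 kcal/mol and +2.9 kcal/mol: this step lies inside that span. What to allow for on a next step of this class computed alike: 1.1 kcal/mol around the barrier at B3LYP-D3(BJ)/def2-SVP with the class's median added, as in eight of ten or more of these steps. This step's own sum, 8.7 kcal/mol, misses its barrier at ωB97M-V/def2-TZVP by 0.1 kcal/mol: within the allowance; with nothing added the two barriers lie 1.9 kcal/mol apart; this step is one of the 153 steps counted.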